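The bonds that have to be made and broken carry their atom labels in the reaction as drawn: `C[C:4]#[C:6]C.C[Si](C)(C)C[S:8][OH:9]>>C[Si](C)(C)C[S@:8](/[C:6](C)=[CH:4]/C)=[O:9]`. As drawn, from left to right, this step is a syn addition of a sulfenic acid to an alkyne over five centres, giving the vinyl sulfoxide. C4-H9 and C6-S8 are the two bonds that form, and O9-H9 is the one that breaks. The five centres of the addition are C4, C6, S8, O9 and H9. On the left stand two molecules. The alkyne has C4 and C6 joined by a triple bond, with one methyl group on each of these carbons. C4 and C6 bear the same group, so the drawing offers a single constitution for the addition. The sulfenic acid has its sulfur, S8, bonded to O9 and to a methylene carbon that carries a trimethylsilyl group. On the right stands one molecule, the vinyl sulfoxide. C4-C6 is drawn there as a double bond. Across that double bond, S8 and H9 stand on the same side, and the methyl group on C4 stands opposite S8. The sulfur-oxygen bond, drawn single in the acid, is drawn double in the sulfoxide. S8 is drawn as a stereocentre in the sulfoxide, with one configuration specified; neither molecule on the left has such a centre. The class is one in which two molecules become one; the two reaction energies told here are taken between the separate, relaxed molecules of the two sides, as the product side's energy less the reactant side's; geometries, harmonic frequencies and energies are all computed at B3LYP-D3(BJ)/def2-SVP in the gas phase; 298.15 K, every species an ideal gas at 1 atm. This step's reaction energy: -24.9 kcal/mol in electronic energy, -9.3 kcal/mol in free energy; the correction is +15.6 kcal/mol. +13.7 kcal/mol is the entropy term by itself: two freely moving molecules have become one, which trades translation and rotation for vibration; the remaining +1.9 kcal/mol of the correction comes from zero-point energy and thermal enthalpy. Taking every class together, over 22,021 computed steps in which two molecules become one, none larger than 28 non-hydrogen atoms, the median correction is +18.1 kcal/mol, four in five from +16.1 kcal/mol to +19.7 kcal/mol; a step of an unknown class can go by this: add 18.1 kcal/mol to its electronic reaction energy, give or take 2.0 kcal/mol. That margin comes from the classes counted, most of them cycloadditions, and does not hold for every class: many steps that join two molecules add only about 15 kcal/mol. Narrowed to this class (289 counted steps) the median correction is +15.2 kcal/mol and four in five fall between +14.0 kcal/mol and +16.5 kcal/mol; the step told here stands inside that range. The class's rule gives a further step's reaction energy in free energy as its electronic reaction energy plus 15.2 kcal/mol, give or take 1.3 kcal/mol, as far as that range reaches from the median; both margins are on the correction between the two kinds of energy, neither on the level's own error. For this step the coarser estimate is -6.8 kcal/mol, the computed value -9.3 kcal/mol: 2.5 kcal/mol away, outside the coarser rule's margin of 2.0 kcal/mol. By the class's rule the estimate is -24.9 kcal/mol plus 15.2 kcal/mol, or -9.7 kcal/mol: a gap of 0.4 kcal/mol to the computed -9.3 kcal/mol, inside that rule's margin of 1.3 kcal/mol; here the class's rule comes nearer.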